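At the reactant end of the path, with every bond still as drawn, the molecule is `C1[C@@H]2O/[C:9](=[N:3]\[CH3:2])[C@H]12`. A four-membered ring that holds the oxygen atom and C9 shares one edge with a cyclopropane ring. C9 carries an exocyclic double bond to N3, and N3 in turn carries the methyl carbon C2, one of whose hydrogen atoms is H2. The product is `C1[C@@H]2[O+]=[C:9]([NH:3][CH2-:2])[C@H]12`. Here the former H2 stands on N3, C2 is left as a methylene end with a formal negative charge, and the ring oxygen is drawn with a formal positive charge and a double bond to C9.

Read off the two drawings, the step is a shift of one hydrogen atom between neighbours. C2-H2 breaks. N3-H2 forms. N3-C9, drawn double in the reactant, drops to a single bond. C2, N3 and H2 are the atoms that react, and at the transition state they make up a ring of three atoms.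

Three questions are open. How does the hydrogen atom stand between its two partners in the middle of the transfer? Where along the path does the transition state lie? How high is the barrier?

Two conventions come in ahead of the numbers. For the energies, what follows is electronic energy at B3LYP-D3(BJ)/def2-SVP in the gas phase wherever nothing else is named, with each barrier counted from the minimum at the reactant end of the path. For the bonds, the bond orders are of Wiberg's kind, in the IAO basis. As to the course of the path as a whole, the path runs in one stage.

The place to look in the middle of the transfer is H2 itself, with its distances to C2 and to N3. The calculation gives that at 50% of the stretch of the path in which the bonds change the electronic energy at B3LYP-D3(BJ)/def2-SVP in the gas phase is 76.2 kcal/mol above the minimum at the reactant end of the path, with N3-H2 at 1.21 Å (bond order 0.41), C2-H2 at 1.39 Å (0.48). For each of the two bonds to H2 the calculation also locates its own midpoint: C2-H2 is half changed at 50% of the stretch of the path in which the bonds change, and N3-H2 is half changed at 52% of that stretch.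

The next matter is the position of the saddle point on this scale. According to the calculation, the transition state comes at 63% of that stretch, and judged by how far the bond changes have come, the transition state is late. Its height comes out as a barrier of 79.0 kcal/mol in electronic energy above the minimum at the reactant end of the path at B3LYP-D3(BJ)/def2-SVP in the gas phase. A single-point energy on the same geometry gives a barrier of 83.8 kcal/mol in electronic energy above the minimum at the reactant end of the path at ωB97M-V/def2-TZVP//B3LYP-D3(BJ)/def2-SVP in the gas phase.

What remains to be looked at is the product side of the saddle point, where H2 is close to its place on N3 and the energy of the charge-separated structure can be read. There the calculation shows that at 94% of the stretch of the path in which the bonds change the electronic energy at B3LYP-D3(BJ)/def2-SVP in the gas phase is 69.6 kcal/mol above the minimum at the reactant end of the path, with N3-H2 at 1.04 Å (bond order 0.81), C2-H2 at 1.73 Å (0.06).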